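`[CH2:1]=[N+:5]=[N-:2].FC(F)[C:3]#[CH:7]>>FC(F)[C:3]1=[CH:7][N:2]=[N:5][CH2:1]1`

`CC[CH:1]=[N+:5]=[N-:2].FC(F)[C:3]#[CH:7]>>CC[C@H:1]1[N:5]=[N:2][CH:7]=[C:3]1C(F)F`

As drawn, from left to right, either reaction is a 1,3-dipolar cycloaddition of a diazo compound to an alkyne.

Both reactions share the alkyne `[CH:7]#[C:3]C(F)F`, in which C3 carries a difluoromethyl group and C7 carries a hydrogen. Both also share a diazo unit of three atoms, C1, N5 and N2, drawn with a formal positive charge on the central N5 and a formal negative charge on the terminal N2. In the hydrogen member the diazo compound is diazomethane, `[CH2:1]=[N+:5]=[N-:2]`, whose C1 bears two hydrogens. In the ethyl member it is `CC[CH:1]=[N+:5]=[N-:2]`, whose C1 bears one hydrogen and an ethyl group. That ethyl group is the one change between the members, and it stands directly on C1, an atom that gains a bond. In each reaction two bonds form, C1-C3 and N2-C7. C1-N5 drops to a single bond, and the triple bond C3-C7 becomes a double bond. No bond breaks as drawn. Each product is a neutral ring of five atoms in the sequence C1, N5, N2, C7, C3, with the difluoromethyl group still on C3. The hydrogen member gives `FC(F)[C:3]1=[CH:7][N:2]=[N:5][CH2:1]1`, with C1 as a ring methylene. The ethyl member gives `CC[C@H:1]1[N:5]=[N:2][CH:7]=[C:3]1C(F)F`, with the ethyl group on C1, a stereocentre drawn in one configuration.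

The zero of both barriers is the separated molecules; no structure is optimised anew for either level: the geometries are those of B3LYP-D3(BJ)/def2-SVP; all barriers here are electronic energies in the gas phase; at 1.0 kcal/mol or less a gap counts as too close to call. For the hydrogen member the barrier at M06-2X/def2-TZVP is 11.5 kcal/mol, for the ethyl member it is 10.0 kcal/mol: the ethyl member has the lower barrier, by 1.5 kcal/mol. The barriers at ωB97M-V/def2-TZVP are 10.7 kcal/mol for the hydrogen member and 9.1 kcal/mol for the ethyl member, a gap of 1.6 kcal/mol with the ethyl member as the lower. The change from M06-2X/def2-TZVP to ωB97M-V/def2-TZVP moves the hydrogen member's barrier by -0.8 kcal/mol and the ethyl member's by -0.9 kcal/mol: the gap (the ethyl member's barrier less the hydrogen member's) goes from -1.5 kcal/mol to -1.6 kcal/mol and so moves by 0.1 kcal/mol. Over 329 counted pairs, made of 315 reactions of this class, 1.7 kcal/mol is the median size of a barrier's move and 0.2 kcal/mol that of a gap's; eight of ten gaps move by 0.5 kcal/mol or less; the order that is called at M06-2X/def2-TZVP, in 252 pairs, stands at ωB97M-V/def2-TZVP in 239, is turned round in none and is too close to call in 13; this pair is one of those counted. When a further pair of the class is taken up, the gap at ωB97M-V/def2-TZVP is usually found within 0.5 kcal/mol of the gap at M06-2X/def2-TZVP; against a gap's 0.2 kcal/mol, a barrier's own median move is 1.7 kcal/mol: twice as much or more; none of these numbers says how accurate either level is. For this pair the gap's move is 0.1 kcal/mol: within the 0.5 kcal/mol that covers eight cases of ten; and the order stands: the lower barrier is the ethyl member's at M06-2X/def2-TZVP and at ωB97M-V/def2-TZVP.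

How often such an estimate holds was counted on some computed cases of the class; for further cases it may hold less often.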